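`CC(=O)/[CH:3]=[N+:9](/C)[CH2-:8].NC(=O)[CH:7]=[CH2:2]`

The forecaster thought that the two ends of the ylide were unalike. It reasoned that the acetyl group on C3 would delocalize negative charge and leave that end less nucleophilic. The methylene end at C8 should be the more nucleophilic one.

I stop there and fix what is being drawn. The step drawn here, read from left to right, is a 1,3-dipolar cycloaddition of an azomethine ylide to an alkene. Partner A is `[CH2-:8]/[N+:9](C)=[CH:3]\C(C)=O`, which bears C3, C8 and N9, and partner B is `[CH2:2]=[CH:7]C(N)=O`, which bears C2 and C7.

Now I read the structures. C3 carries the acetyl group and is bonded to N9. C8 is a methylene end on N9. The amide group stands on C7, and C2 is the terminal methylene carbon of the alkene. Two bonds must form: C3-C2 and C8-C7. The product has a five-membered ring, and N9 is one of its atoms.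

I go back to the forecast with that pairing in hand. The forecaster argued that C2 would be the electrophilic end of the alkene. It reasoned that the natural match would put C8 on C2. The pairing drawn here would then be the less matched one, and the forecaster expected it to add to the barrier. From the structures one would expect the bond between the terminal C2 and the anion-stabilized C3 to be the more advanced of the two. C3-C2 should therefore be clearly shorter than C8-C7. The forecaster judged the ylide to be reactive. It pictured both forming bonds still open at the saddle point. The forecaster concluded that the transition state would be central.

I turn to the calculation and begin with the geometry. The optimised saddle point has C3-C2 at 2.28 Å at the transition state. The forecast of 2.15 Å for C3-C2 is 0.13 Å shorter than the calculated value and counts as a hit. I take the second new bond next, and the same structure has C8-C7 at 2.36 Å. The forecast of 2.35 Å for C8-C7 is 0.01 Å shorter than the calculated value and counts as a hit. I follow both bonds to the ring, where the path ends with C3-C2 at 1.56 Å at the product end of the path and C8-C7 at 1.58 Å.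

Geometry is settled, so I commit to the energy. One convention comes here: energies are given in electronic energy at ωB97M-V/def2-TZVP//B3LYP-D3(BJ)/def2-SVP in the gas phase, unless something else is named, and a barrier is counted from the complex of the two partners. The climb comes out as a barrier of 6.3 kcal/mol in electronic energy above the complex of the two partners at ωB97M-V/def2-TZVP//B3LYP-D3(BJ)/def2-SVP in the gas phase. The blind forecast of 12.0 kcal/mol for the barrier in electronic energy above the complex of the two partners at ωB97M-V/def2-TZVP//B3LYP-D3(BJ)/def2-SVP in the gas phase lies 5.7 kcal/mol over the calculated value.

What does the saddle point cost each molecule? Partner A needs 10.7 kcal/mol of electronic energy to distort partner A into its transition-state shape at B3LYP-D3(BJ)/def2-SVP in the gas phase. Partner B needs 7.1 kcal/mol of electronic energy to distort partner B into its transition-state shape at B3LYP-D3(BJ)/def2-SVP in the gas phase. Against these stands an electronic interaction energy of -24.8 kcal/mol between the two distorted partners at the transition state at B3LYP-D3(BJ)/def2-SVP in the gas phase. For the whole step, the path has a reaction energy of -44.0 kcal/mol in electronic energy between the minima at the two ends of the path at ωB97M-V/def2-TZVP//B3LYP-D3(BJ)/def2-SVP in the gas phase.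

One last question remains, and it needs two terms defined: by bond order is meant the Wiberg bond order in the IAO basis, by charge the IAO charge, at B3LYP-D3(BJ)/def2-SVP. The saddle point has C3-C2 with a bond order of 0.34 at the transition state and C8-C7 with a bond order of 0.28. The two other bonds on my list stand as C2-C7 with a bond order of 1.52 and C8-N9 with a bond order of 1.40. Between the molecules, partner A has given up 0.18 e of charge at the transition state, and partner B has taken up 0.18 e of charge at the transition state. I check the course of the path: the path has a single stage, and along the path C3-C2 and C8-C7 change together. C3-C2 stands at 32% of its change in bond order at the transition state, and C8-C7 stands at 28% of its change in bond order. On average the two forming bonds stand at 30% of their change in bond order.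

Where on the path does the saddle point sit? The blind forecast that the transition state would be central does not hold: the transition state is early.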